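In `C/[N:4]=[CH:3]/[CH:9]=[CH:5]\[O:8][C:1](=O)c1ccccc1>>C[N:4](/[CH:3]=[CH:9]\[CH:5]=[O:8])[C:1](=O)c1ccccc1`, the imine nitrogen N4 carries a methyl group and is double-bonded to C3. The acyl carbon C1 carries a phenyl group and a carbonyl oxygen, and its remaining bond goes to O8. O8 is bonded to C5, and a chain of three carbons, each bearing one hydrogen, runs from C5 through C9 to C3, with a double bond between C5 and C9. The reactant is an enol benzoate with an imine at the far end of its chain, and N4 and O8 stand at the two ends of that chain. The benzoyl group passes from oxygen to nitrogen in this step: N4-C1 forms and O8-C1 breaks. Along the chain, C5-O8 rises to a double bond, C9-C5 drops to a single bond, C3-C9 rises to a double bond, and N4-C3 drops to a single bond. The product is an amide and an aldehyde in one molecule: N4 now bears the benzoyl group, and C5 is the aldehyde carbon. 36 reactions that we have computed ourselves make up a card (the numbers of one class's reactions, counted together) of this reaction's class: each is, as drawn, a 1,5-shift of an acyl group from oxygen to nitrogen; without exception they start from a 3-(methylimino)prop-1-enyl carboxylate, carbonate, carbamate or thiocarbonate, a 3-(methylimino)prop-1-enyl acetate with a group at position 2, a 3-iminoprop-1-enyl acetate with a carbon group other than methyl on nitrogen, or a 3-(methylimino)prop-1-enyl carboxylate with methyl at position 1 (the carbon that bears oxygen) and a carbon group at position 3 (the imine carbon). A barrier counts from the minimum at the reactant end of the path; all energies are electronic, at ωB97M-V/def2-TZVP//B3LYP-D3(BJ)/def2-SVP in the gas phase. Eight of ten barriers of the card lie between 7.3 kcal/mol and 15.5 kcal/mol; the median is 10.2 kcal/mol. Estimating each member by the median of all the others gives a mean absolute error of 2.1 kcal/mol, and 58% of the members come out within two kcal/mol. The other members' median gives this reaction 10.3 kcal/mol. The calculation on this reaction itself puts the barrier at 9.9 kcal/mol. This barrier lies inside the span in which eight of ten of the card's barriers lie. 0.4 kcal/mol too high: so the estimate came out, a miss smaller than the card's mean error of 2.1 kcal/mol. At the saddle point, N4-C1 measures 1.83 Å to 1.88 Å in eight of ten of the card's reactions, 1.84 Å by the card's estimate and 1.83 Å in the calculation; O8-C1 measures 1.50 Å to 1.60 Å in eight of ten of the card's reactions, 1.54 Å by the card's estimate and 1.55 Å in the calculation.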